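The bonds to be made and broken are read from the structures: `c1ccc([CH:8]=[N+:9]=[N-:1])cc1.CN(C)[C:4]#[N:3]>>CN(C)[C:4]1=[N:3][N:1]=[N:9][C@H:8]1c1ccccc1`. As drawn, from left to right, this step is a 1,3-dipolar cycloaddition of a diazo compound to a nitrile. Two bonds have to be made, C8-C4 and N1-N3, and none has to be broken outright; every other change is a change of bond order between atoms that remain bonded. The diazo compound is phenyldiazomethane. Its carbon, C8, bears one hydrogen and a phenyl ring and is joined by a double bond to N9, which carries a formal positive charge. N9 is joined by a second double bond to N1, the end atom of the chain, which carries a formal negative charge and has no other neighbour. The nitrile is dimethylcyanamide. Its carbon, C4, bears a dimethylamino group and is joined by a triple bond to N3, which has no other neighbour. The pairing of atoms is fixed by the drawn product: C8 of the diazo compound bonds to C4 of the nitrile, and N1 bonds to N3. The phenyl ring and the two methyl groups take part in none of the bond changes. C8-N9 drops to a single bond, and C4-N3 drops to a double bond. N1-N9 is drawn as a double bond on both sides of the arrow. At the saddle point the reacting atoms C8, N9, N1, N3 and C4 form a ring of five atoms. The product is a neutral five-membered ring of two carbons and three nitrogens, in which N3, N1 and N9 are bonded in an unbroken chain. The formal charges are gone, and C8 is now a stereocentre, drawn in one configuration, with the hydrogen, the phenyl ring, N9 and C4 as its four neighbours. In this class two molecules meet at the saddle point; level, geometries and harmonic frequencies: B3LYP-D3(BJ)/def2-SVP; ideal gases, 298.15 K, 1 atm each; barriers count from the separated molecules. The Gibbs free energy of activation is the electronic barrier plus the changes in zero-point energy and thermal enthalpy, plus the entropy term, which is minus the temperature times the change in entropy. This reaction's barrier: 19.7 kcal/mol in electronic energy, 33.8 kcal/mol in free energy; the correction is +14.1 kcal/mol. Two molecules become one unit at the saddle point, so free motion turns into vibration: the entropy term alone comes to +13.5 kcal/mol. In the 47 reactions counted for this class the median correction is +13.9 kcal/mol, four in five from +12.7 kcal/mol to +14.6 kcal/mol; here it lies inside that range. What to try on a further reaction of the class: add 13.9 kcal/mol, allow a margin of 1.2 kcal/mol; at least four cases in five stayed inside that. This reaction's own sum, 33.6 kcal/mol, misses the computed 33.8 kcal/mol by 0.2 kcal/mol: inside the margin.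

How often such an estimate holds was counted on some computed cases of the class; for further cases it may hold less often.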